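`CC(C)C[C:7]1=[CH:8][CH:1]=[CH:9][CH2:2][S:3]1`

An isobutyl group sits on C7, right next to S3, and C2, the other neighbour of S3, carries two hydrogens and no group. C8, C1 and C9 each carry one hydrogen. The step as drawn: `CC(C)C[C:7]1=[CH:8][CH:1]=[CH:9][CH2:2][S:3]1>>CC(C)C[C:7](/[CH:8]=[CH:1]\[CH:9]=[CH2:2])=[S:3]`.

The step drawn here, read from left to right, is a six-electron ring opening of a 2H-thiopyran, in which the bond from sulfur to the saturated ring carbon breaks, to an open-chain thiocarbonyl compound with a cis middle double bond.

Reading the drawing: S3-C2 breaks, S3-C7 rises to a double bond, C2-C9 rises to a double bond, and C1-C8 rises to a double bond. C9-C1 drops to a single bond, and C8-C7 drops to a single bond.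

What should that cost? The forecaster expected only mild help from the isobutyl group at the developing thiocarbonyl carbon. The forecaster reasoned that the price would lie mainly in trading a carbon-sulfur single bond for a carbon-sulfur double bond. It thought a thiocarbonyl pi bond would be weak next to a carbonyl one. The forecaster judged the open thioketone a poor trade for the closed ring. The gain in diene conjugation was expected to fall short of making up for that. The forecaster expected the ring to be the more stable form and the opening to be uphill. It reasoned that the weak thiocarbonyl forming should put the barrier above what an oxygen analogue would need.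

Time for numbers. The setting, unless another is named: electronic energy, ωB97M-V/def2-TZVP//B3LYP-D3(BJ)/def2-SVP, the gas phase, with a barrier measured from the reactant at its lowest located minimum.

The calculation finds a barrier of 33.3 kcal/mol in electronic energy above the reactant at its lowest located minimum at ωB97M-V/def2-TZVP//B3LYP-D3(BJ)/def2-SVP in the gas phase.

The blind forecast of 27.0 kcal/mol for the barrier in electronic energy above the reactant at its lowest located minimum at ωB97M-V/def2-TZVP//B3LYP-D3(BJ)/def2-SVP in the gas phase turned out 6.3 kcal/mol too low.

Now the kinds of energy. Zero-point energy is the vibrational energy a molecule keeps even in its lowest vibrational state. Going from electronic energy to electronic energy with zero-point energy at B3LYP-D3(BJ)/def2-SVP in the gas phase lowers the barrier, counted from the reactant at its lowest located minimum, by 1.2 kcal/mol. With that term included, the saddle point stands at a barrier of 32.1 kcal/mol in electronic energy with zero-point energy above the reactant at its lowest located minimum at ωB97M-V/def2-TZVP//B3LYP-D3(BJ)/def2-SVP in the gas phase.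

Enthalpy comes next, with a barrier of 32.1 kcal/mol in enthalpy above the reactant at its lowest located minimum at ωB97M-V/def2-TZVP//B3LYP-D3(BJ)/def2-SVP in the gas phase.

The harmonic treatment brings a barrier of 32.1 kcal/mol in free energy (harmonic, 1 atm) above the reactant at its lowest located minimum at ωB97M-V/def2-TZVP//B3LYP-D3(BJ)/def2-SVP in the gas phase.

Treating the low modes differently brings a barrier of 32.1 kcal/mol in free energy (low modes after Grimme, 1 atm) above the reactant at its lowest located minimum at ωB97M-V/def2-TZVP//B3LYP-D3(BJ)/def2-SVP in the gas phase.

Changing the standard state as well brings a barrier of 32.1 kcal/mol in free energy (low modes after Grimme, 1 M) above the reactant at its lowest located minimum at ωB97M-V/def2-TZVP//B3LYP-D3(BJ)/def2-SVP in the gas phase.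

Where does the count start? Everything so far stands on the reactant at its lowest located minimum. The reactant end of the path is a starting point of its own, with a barrier of 31.8 kcal/mol in electronic energy above the minimum at the reactant end of the path at ωB97M-V/def2-TZVP//B3LYP-D3(BJ)/def2-SVP in the gas phase.

Last, where the step leads.

The opening ends with a reaction energy of 20.7 kcal/mol in electronic energy between the reactant and the product, each at its lowest located minimum at ωB97M-V/def2-TZVP//B3LYP-D3(BJ)/def2-SVP in the gas phase.

The blind forecast of 11.0 kcal/mol for the reaction energy in electronic energy between the reactant and the product, each at its lowest located minimum at ωB97M-V/def2-TZVP//B3LYP-D3(BJ)/def2-SVP in the gas phase turned out 9.7 kcal/mol too low.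

The path shows a reaction energy of 24.5 kcal/mol in electronic energy between the minima at the two ends of the path at ωB97M-V/def2-TZVP//B3LYP-D3(BJ)/def2-SVP in the gas phase.

The same path shows a reaction energy of 19.5 kcal/mol in electronic energy between the minima at the two ends of the path at B3LYP-D3(BJ)/def2-SVP in the gas phase.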